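I start with the frontier orbitals, and the two molecules need names for that. Here they are: partner A is `C[C:5]1=[CH:12]C=[C:4](C(=O)C(F)(F)F)[CH2:6][CH2:8]1`, which bears H8, C4, C5, C6, C8, H6 and C12, and partner B is `[CH2:2]=[CH2:7]`, which bears C2 and C7. Partner A has the HOMO of partner A at -6.5 eV at B3LYP-D3(BJ)/def2-SVP and the LUMO of partner A at -2.5 eV at B3LYP-D3(BJ)/def2-SVP. Partner B has the HOMO of partner B at -7.5 eV at B3LYP-D3(BJ)/def2-SVP and the LUMO of partner B at 0.1 eV at B3LYP-D3(BJ)/def2-SVP. Which pairing of filled and empty orbital lies closer? The gap from the HOMO of partner A to the LUMO of partner B at B3LYP-D3(BJ)/def2-SVP, 6.6 eV, is larger than the gap from the HOMO of partner B to the LUMO of partner A at B3LYP-D3(BJ)/def2-SVP, 5.0 eV.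

Now I write out the reaction: `C[C:5]1=[CH:12]C=[C:4](C(=O)C(F)(F)F)[CH2:6][CH2:8]1.[CH2:2]=[CH2:7]>>C[c:5]1[cH:12]c[c:4](C(=O)C(F)(F)F)[cH:6][cH:8]1.[CH3:2][CH3:7]`. The step drawn here, read from left to right, is a transfer of two hydrogens from a dihydroarene to an alkene, drawn as one step.

I read the bonds off the drawing. C8 carries H8 and C6 carries H6. C6 and C8 are neighbours in a six-membered carbon ring. The trifluoroacetyl group stands on C4, next to C6. The methyl group stands on C5, next to C8. Two bonds break: H6-C6 and C8-H8. Two bonds form: H6-C2 and H8-C7. C2-C7 drops to a single bond.

Do both hydrogens travel in one event? How far has each bond come at the saddle point? I take the geometry next. The optimised saddle point has H6-C2 at 1.47 Å and H8-C7 at 1.44 Å and H6-C6 at 1.28 Å and C8-H8 at 1.32 Å at the transition state. The two breaking bonds start from H6-C6 measuring 1.11 Å at the reactant end of the path and C8-H8 measuring 1.10 Å. Now for bonding, and I fix the terms: charges are IAO charges and bond orders are Wiberg bond orders in the IAO basis, at B3LYP-D3(BJ)/def2-SVP. On the ethylene side, H6-C2 has covered 38% of the way to its product bond order at the transition state, and H8-C7 has covered 42% of the way to its product bond order. On the ring side, H6-C6 has covered 39% of the way to its product bond order, and C8-H8 has covered 45% of the way to its product bond order. I also check the two carbon-carbon bonds in the middle of the action, and I find C2-C7 with a bond order of 1.43 and C6-C8 with a bond order of 1.14.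

Is this one event? The path has a single stage. Along the path C8-H8 and H6-C6 change together, and along the path H8-C7 and H6-C2 change together. Where between the two ends does the saddle point lie? On average the four forming and breaking bonds stand at 41% of their change in bond order at the transition state, and the transition state is central.

Which partner gives electrons? Partner A has given up 0.06 e of charge at the transition state, and partner B has taken up 0.06 e of charge at the transition state.

Now I turn to energies. What follows is electronic energy at ωB97M-V/def2-TZVP on geometries from B3LYP-D3(BJ)/def2-SVP in the gas phase, with each barrier counted from the complex of the two partners, wherever nothing else is named. How high is the climb? The calculation gives a barrier that comes to 36.5 kcal/mol above the complex of the two partners, in electronic energy at ωB97M-V/def2-TZVP//B3LYP-D3(BJ)/def2-SVP in the gas phase. What does it cost to bend each partner into shape? The 32.8 kcal/mol of electronic energy to distort partner A, the 10.6 kcal/mol of electronic energy to distort partner B and the electronic interaction energy of -20.8 kcal/mol between them add up to the barrier of 22.6 kcal/mol in electronic energy above the separated molecules at B3LYP-D3(BJ)/def2-SVP in the gas phase. Where does the step end? I land on a reaction energy that comes to -35.9 kcal/mol between the minima at the two ends of the path, in electronic energy at ωB97M-V/def2-TZVP//B3LYP-D3(BJ)/def2-SVP in the gas phase.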